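In `c1cc[c:6]([O:9][C:5](c2ccco2)=[S:1])cc1>>c1cc[c:6]([S:1][C:5](c2ccco2)=[O:9])cc1`, the bond to be made is C6-S1 and the bond to be broken is C6-O9.

As drawn, from left to right, this step is a 1,3 shift of an aryl group from oxygen to sulfur in O-aryl thiono compounds.

What does the reactant hold at these atoms? The four reacting atoms form a chain in the order C6, O9, C5, S1, and its two ends, C6 and S1, share no bond as drawn.

What sits on each of them? C6 is a ring carbon of an unsubstituted phenyl ring, and it carries no hydrogen. O9 has two neighbours, C6 and C5, and joins the phenyl ring to the thiocarbonyl carbon. C5 has three partners: S1 by a double bond, O9 by a single bond, and a furan ring. That furan is a five-membered ring with one oxygen, and it is attached to C5 through the ring carbon next to its oxygen. S1 has C5 as its one neighbour.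

What is new in the product? C6 bears S1 where it bore O9. O9-C5 rises to a double bond, and C5-S1 drops to a single bond, which leaves O9 as a carbonyl oxygen and S1 as the bridge between C5 and the phenyl ring.

The two barriers are taken from the reactant at its lowest located minimum; one level serves throughout, B3LYP-D3(BJ)/def2-SVP, for geometries and harmonic frequencies too; free energies are for an ideal gas at 1 atm, 298.15 K; in this class one molecule passes through the saddle point.

From electronic to Gibbs free energy a barrier adds three changes: zero-point energy, thermal enthalpy, and entropy times minus the temperature.

A correction of -0.4 kcal/mol leads from this step's barrier of 41.9 kcal/mol in electronic energy to 41.5 kcal/mol in free energy.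

The median of the corrections over 253 counted steps of this class is -1.1 kcal/mol; between -1.8 kcal/mol and -0.4 kcal/mol lie four of five; the step told here lies at the upper end of that range.

Expect a further step's barrier in free energy to be its electronic barrier less 1.1 kcal/mol, with a margin of 0.7 kcal/mol, as in at least four of five counted steps of the class.

Applied here the rule yields 40.8 kcal/mol, the calculation 41.5 kcal/mol; that leaves 0.7 kcal/mol, which is inside the margin.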